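`CCC[CH-:7][S+:6](CC)[CH2:9][CH3:1]`

Three carbon groups sit on the sulfur S6 in the reaction `CCC[CH-:7][S+:6](CC)[CH2:9][CH3:1]>>CCC[CH2:7][S:6]CC.[CH2:9]=[CH2:1]`: the negatively charged carbon C7, the methylene carbon C9 of an ethyl group, and a second ethyl group that carries no label. The step drawn here, read from left to right, is an alpha',beta elimination of a free sulfonium ylide over five centres, the ylide carbon taking the beta hydrogen, giving an alkene and a sulfide. The reactant is a neutral molecule with formal charges on two neighbouring atoms: minus on C7 and plus on S6. C7 bears a propyl chain and one hydrogen. C9 is bonded to S6 and to the methyl carbon C1, and H1 is one of the three hydrogens on C1. The H1-C7 bond forms and the H1-C1 bond breaks. The C9-S6 bond also breaks, and C1-C9 rises to a double bond. New in the products are ethene, built from C9 and C1, and butyl ethyl sulfide, in which C7 bears two hydrogens and S6 carries no charge. In the steps of this class one molecule passes through the saddle point; either barrier is a height above the reactant at its lowest located minimum; energies, harmonic frequencies and geometries are from B3LYP-D3(BJ)/def2-SVP, the gas ideal, 1 atm, 298.15 K. Three terms lead from the electronic barrier to the free energy of activation: zero-point energy, thermal enthalpy, and minus the temperature times the entropy, each as a change. For this step the calculation gives 11.2 kcal/mol in electronic energy and 9.7 kcal/mol in free energy: its correction is -1.5 kcal/mol. Among 62 steps of this class the correction runs from -2.4 kcal/mol to -1.3 kcal/mol in four cases of five, with -1.9 kcal/mol as its median; the step told here lies inside that range. A margin of 0.6 kcal/mol around the electronic barrier less 1.9 kcal/mol took in at least four in five of these steps: keep it for a further step. What the median correction gives here, 9.3 kcal/mol, misses the computed 9.7 kcal/mol by 0.4 kcal/mol: inside the margin. On the same geometries the more reliable ωB97M-V/def2-TZVP gives this step an electronic barrier of 20.2 kcal/mol.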